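The reaction as drawn is `O=[N+]([O-])c1cccc([N:4]=[N+:8]=[N-:7])c1.CO[CH:2]=[CH2:3]>>CO[C@H:2]1[N:4](c2cccc([N+](=O)[O-])c2)[N:8]=[N:7][CH2:3]1`. The aryl ring, with its nitro group meta to the point of attachment, sits on N4, at one end of the azide chain. N8 stands in the middle of that chain and N7 at its bare far end. On the alkene, C2 carries the methoxy group and one hydrogen, whereas C3 is a methylene end with two hydrogens. As drawn, from left to right, this step is a 1,3-dipolar cycloaddition of an azide to an alkene. Partner A is `[N-:7]=[N+:8]=[N:4]c1cccc([N+](=O)[O-])c1`, which bears N4, N7 and N8, and partner B is `[CH2:3]=[CH:2]OC`, which bears C2 and C3.

Two bonds form, N4-C2 and N7-C3, so the aryl-bearing nitrogen and the methoxy-bearing carbon end up as neighbours in the five-membered ring of the product. C2-C3 drops to a single bond, and N4-N8 drops to a single bond as well.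

From these structures, the forecaster reasoned that the methoxy group would push electron density onto C3. The forecaster reasoned that the nitro group would drain electron density from the azide, and that N7 would be the azide's best site for accepting it. The main interaction should then be the filled alkene orbital donating into the azide at N7. The forecaster concluded that N7-C3 would stand further along in bond order than N4-C2 at the transition state. N7-C3 was expected to be noticeably shorter there, with N4-C2 stretched out. The forecaster reasoned that the pairing of these two partners would lower the barrier.

Now the saddle point, where the reacting atoms form a ring of five atoms. The optimised structure has 2.29 Å for N4-C2 and 2.03 Å for N7-C3 at the transition state. The other end of the path has an N4-C2 distance of 1.46 Å at the product end of the path and an N7-C3 distance of 1.47 Å. For the bond at the aryl-bearing nitrogen, the blind forecast of 2.40 Å for N4-C2 at the transition state proved 0.11 Å too long, which counts as a hit. The forecast of 2.10 Å for N7-C3 proved 0.07 Å too long, which counts as a hit.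

By bond order is meant the Wiberg bond order in the IAO basis, by charge the IAO charge, at B3LYP-D3(BJ)/def2-SVP. By that measure, how far has each forming bond come? The bond order of N4-C2 at the transition state, 0.23, is smaller than that of N7-C3, 0.44. Set against the product, N4-C2 has covered 25% of the way to its product bond order at the transition state, and N7-C3 has covered 44% of the way to its product bond order. The blind forecast that N7-C3 would be further along than N4-C2 at the transition state holds: at the transition state, N4-C2 is less advanced than N7-C3. Along the path N7-C3 changes before N4-C2. Along the path the bonds change in one stage. The two drawn double bonds that become single stand at an N4-N8 bond order of 1.37 at the transition state and a C2-C3 bond order of 1.45. Where does this point lie between reactants and product? The transition state is early, and on average the two forming bonds stand at 34% of their change in bond order at the transition state.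

Which partner gives electrons on the way there? Partner B has given up 0.22 e of charge at the transition state, and partner A has taken up 0.22 e of charge at the transition state.

That leaves the energies. What follows is electronic energy at ωB97M-V/def2-TZVP on geometries from B3LYP-D3(BJ)/def2-SVP in the gas phase, with each barrier counted from the complex of the two partners, wherever nothing else is named. For this step the calculation finds a 25.4 kcal/mol barrier at ωB97M-V/def2-TZVP//B3LYP-D3(BJ)/def2-SVP in the gas phase, in electronic energy, above the complex of the two partners. The blind forecast of 19.0 kcal/mol for the barrier in electronic energy above the complex of the two partners at ωB97M-V/def2-TZVP//B3LYP-D3(BJ)/def2-SVP in the gas phase proved 6.4 kcal/mol too low.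

What does it cost to bend each partner into shape? The electronic distortion energy of partner B at B3LYP-D3(BJ)/def2-SVP in the gas phase, 7.1 kcal/mol, is smaller than that of partner A, 24.7 kcal/mol. The 24.7 kcal/mol of electronic energy to distort partner A, the 7.1 kcal/mol of electronic energy to distort partner B and the electronic interaction energy of -20.2 kcal/mol between them add up to the barrier of 11.6 kcal/mol in electronic energy above the separated molecules at B3LYP-D3(BJ)/def2-SVP in the gas phase.

The step ends with a -25.4 kcal/mol reaction energy at ωB97M-V/def2-TZVP//B3LYP-D3(BJ)/def2-SVP in the gas phase, in electronic energy, between the minima at the two ends of the path.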